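`C[C@@H:8]([C:1](C=O)=[O:7])[Si:5](C)(C)C`

The bonds to be made and broken, Si5-O7 and Si5-C8 in that order, stand in this drawing: `C[C@@H:8]([C:1](C=O)=[O:7])[Si:5](C)(C)C>>C/[CH:8]=[C:1](\C=O)[O:7][Si:5](C)(C)C`. As drawn, from left to right, this step is a 1,3-shift of a silyl group from carbon to oxygen.

On the left is a chain of four carbons that carries a ketone and an aldehyde side by side. C1 is the ketone carbon, double-bonded to O7, and it also bears the formyl group. Its other neighbour, C8, bears a hydrogen, a methyl group and Si5, and the silicon carries three methyl groups of its own. With four different partners, C8 is a stereocentre, drawn as a single enantiomer. On the right is a silyl enol ether. Si5-O7 is the new bond, and Si5-C8 is lost. O7 now links C1 to the silicon. C8-C1 rises to a double bond and C1-O7 drops to a single bond. C8 has three partners on the right: C1, its hydrogen and its methyl group. It is no longer a stereocentre. The drawing places the methyl group on C8 and the formyl group on C1 on one side of the C8-C1 double bond, with O7 and the hydrogen on the other.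

The two levels differ in how the energy is computed, not in the structures: the geometries are those of B3LYP-D3(BJ)/def2-SVP; electronic energies in the gas phase are used throughout; each reaction energy is taken between the reactant and the product, each at its lowest located minimum. From M06-2X/def2-TZVP to ωB97M-V/def2-TZVP this step's reaction energy goes from -18.0 kcal/mol to -15.2 kcal/mol; that is a shift of +2.8 kcal/mol. Among the 203 steps counted for this class, the same change of level shifts the reaction energy by +2.9 kcal/mol in the median, by +2.5 kcal/mol to +3.4 kcal/mol in eight of ten; this step, one of those counted, lies inside that span. Given a further step of the class, its reaction energy at M06-2X/def2-TZVP plus 2.9 kcal/mol stands for the one at ωB97M-V/def2-TZVP, allowing 0.5 kcal/mol, that span's farthest reach from its median; the margin is on the shift between the two levels alone, not on how accurate either level is. For this step the rule yields -18.0 kcal/mol plus 2.9 kcal/mol, that is -15.1 kcal/mol; the value computed at ωB97M-V/def2-TZVP is -15.2 kcal/mol; the two values lie 0.1 kcal/mol apart, inside the margin.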